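In `C/[N+:5]([CH2-:3])=[CH:2]\C.C/[CH:6]=[CH:7]/OC(F)(F)F>>C[N:5]1[CH2:3][C@H:6](C)[C@@H:7](OC(F)(F)F)[C@@H:2]1C`, C2 carries a methyl group, C3 is a methylene end with the formal negative charge, and N5 between them bears a methyl group and the formal positive charge. On the alkene, C6 carries a methyl group and C7 the trifluoromethoxy group, attached through its oxygen. The step drawn here, read from left to right, is a 1,3-dipolar cycloaddition of an azomethine ylide to an alkene. Partner A is `[CH2-:3]/[N+:5](C)=[CH:2]/C`, which bears C2, C3 and N5, and partner B is `C/[CH:6]=[CH:7]/OC(F)(F)F`, which bears C6 and C7.

Two new bonds form, C2-C7 and C3-C6. The product has a five-membered ring. C2-N5 drops to a single bond, and C7-C6 drops to a single bond as well.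

The forecaster reasoned that C3 would be the more nucleophilic end of partner A, being less hindered than C2 and richer in electrons. The forecaster argued that C6 would offer the more accessible lobe on partner B, with the oxygen of the trifluoromethoxy group pushing electron density toward that carbon. The forecaster expected C2-C7 to form later, as a bond between two substituted centres. The forecaster concluded that C3-C6 would be the shorter and more advanced bond at the transition state. The height of the barrier should depend on the methyl groups on both partners and on an alkene of moderate activation.

At the transition state the five reacting atoms form a ring, and its shape is endo, with the methyl group on the alkene as the reference group. How long are the forming bonds at this point? The optimised structure has 2.54 Å for C2-C7 and 2.52 Å for C3-C6 at the transition state. The forecast of 2.45 Å for C2-C7 came out 0.09 Å too short, which counts as a hit. For C3-C6, the forecast of 2.15 Å for C3-C6 came out 0.37 Å too short.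

By bond order is meant the Wiberg bond order in the IAO basis, by charge the IAO charge, at B3LYP-D3(BJ)/def2-SVP. How far has each forming bond come? The calculation finds a C2-C7 bond order of 0.19 at the transition state and a C3-C6 bond order of 0.22. The blind forecast that C3-C6 would be further along than C2-C7 at the transition state does not hold: at the transition state, C3-C6 and C2-C7 are about equally far along. Where does this point lie between the two ends of the path? The transition state is early, and the two forming bonds have made 17% of their change in bond order on average at the transition state. The bonds already present in the two partners show a C7-C6 bond order of 1.68, a C2-N5 bond order of 1.36 and a C3-N5 bond order of 1.31.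

Which partner gives electrons? Partner A has given up 0.15 e of charge at the transition state, and partner B has taken up 0.15 e of charge at the transition state. Among the frontier orbitals, the gap from the HOMO of partner B to the LUMO of partner A at B3LYP-D3(BJ)/def2-SVP, 7.1 eV, is larger than the gap from the HOMO of partner A to the LUMO of partner B at B3LYP-D3(BJ)/def2-SVP, 4.0 eV.

Energies come next. Here the level is ωB97M-V/def2-TZVP//B3LYP-D3(BJ)/def2-SVP in the gas phase, energies are told in electronic energy and a barrier is measured from the complex of the two partners, save where something else is named. What does it cost to bend each partner into shape? Here the electronic distortion energy of partner A at B3LYP-D3(BJ)/def2-SVP in the gas phase, 3.6 kcal/mol, is smaller than that of partner B, 5.1 kcal/mol. Against that cost stands an electronic interaction energy of -14.2 kcal/mol between the two distorted partners at the transition state at B3LYP-D3(BJ)/def2-SVP in the gas phase.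

How high is the barrier? The step has a barrier of 3.2 kcal/mol at ωB97M-V/def2-TZVP//B3LYP-D3(BJ)/def2-SVP in the gas phase, in electronic energy, above the complex of the two partners. The blind forecast of 13.0 kcal/mol for the barrier in electronic energy above the complex of the two partners at ωB97M-V/def2-TZVP//B3LYP-D3(BJ)/def2-SVP in the gas phase came out 9.8 kcal/mol too high.

Where does the step end? The ring closes with C2-C7 measuring 1.54 Å at the product end of the path and C3-C6 measuring 1.56 Å. The step ends with a reaction energy of -69.7 kcal/mol at ωB97M-V/def2-TZVP//B3LYP-D3(BJ)/def2-SVP in the gas phase, in electronic energy, between the minima at the two ends of the path.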